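Which atoms change partners in this step, and what stands on each side of it?

Start with the groups around the reacting atoms in `COC(=O)[CH:5](C(=O)OC)[CH2:9][S@@:3](C)=[O:1]>>COC(=O)[C:5](C(=O)OC)=[CH2:9].C[S:3][OH:1]`: C5 bears two methyl ester groups and a single hydrogen, H5, and it is bonded to the methylene carbon C9, which is bonded in turn to the sulfur S3. The step drawn here, read from left to right, is a sulfoxide syn elimination. S3 carries a methyl group and the oxygen O1, and the stereocentre at S3 is drawn with a defined configuration. The left side is this one molecule, `COC(=O)[CH:5]([CH2:9][S@@:3](C)=[O:1])C(=O)OC`, a sulfoxide whose sulfur stands two bonds away from C5.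

The right side holds two molecules. One is the alkene `[CH2:9]=[C:5](C(=O)OC)C(=O)OC`, with the two methyl ester groups on C5 and with C9 as a terminal methylene. The other is `C[S:3][OH:1]`, methanesulfenic acid, in which S3 has two neighbours, the methyl carbon and O1.

Now take the bonds one at a time. H5 passes from C5 to O1: H5-O1 is the new bond, and H5-C5 is gone. C9-S3 breaks, which separates the two product molecules. C5-C9 rises to a double bond. The link between S3 and O1 is drawn double on the left side and single on the right.

By reaction energy is meant the difference between the separate, relaxed molecules of the two sides; one set of geometries, optimised at B3LYP-D3(BJ)/def2-SVP, serves both levels; all energies are electronic energies in the gas phase. From B3LYP-D3(BJ)/def2-SVP to B3LYP-D3(BJ)/def2-TZVP this step's reaction energy goes from 13.6 kcal/mol to 16.3 kcal/mol; that is a shift of +2.7 kcal/mol. For this class (121 counted steps), the median shift is +4.7 kcal/mol and eight of ten fall between +2.9 kcal/mol and +6.1 kcal/mol; this step is among those counted and lies under that span. For a further step of this class, add 4.7 kcal/mol to the value at B3LYP-D3(BJ)/def2-SVP, and the result estimates that step's reaction energy at B3LYP-D3(BJ)/def2-TZVP, give or take 1.8 kcal/mol (how far that span reaches from its median); that margin is on the change of level alone. Applied to this step, the rule turns 13.6 kcal/mol into 18.3 kcal/mol (plus 4.7 kcal/mol), where B3LYP-D3(BJ)/def2-TZVP gives 16.3 kcal/mol, 2.0 kcal/mol away, outside the margin; if the 4.7 kcal/mol is left out, the gap comes to 2.7 kcal/mol.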